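Which bonds change in the step `N[C:2](N)([NH:4][CH3:1])[CH2:9]O>>N[C-:2](N)[NH+:4]=[CH2:1].O[CH3:9]`, and what is its barrier? C9-H1 has to be made, and C2-C9 and C1-H1 have to be broken. Its class: steps of two public data sets, computed anew, in which bonds between the same elements form, break and change their order in the same pattern.

The reactant `[CH3:1][NH:4][C:2](N)(N)[CH2:9]O` is an open-chain molecule with no ring and no formal charge. Its central carbon, C2, bears four single bonds: two to amino groups, one to the nitrogen N4 and one to the carbon C9. N4 bears one hydrogen and the carbon C1, which makes a methylamino group on C2. C1 is a methyl carbon with three hydrogens, and H1 is one of them. C9 is the carbon of a hydroxymethyl group: it bears two hydrogens and the hydroxyl group, and its fourth bond runs to C2.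

C1 and C9 are not bonded to each other; the connection between them in the drawing runs through N4 and C2. The step takes the hydrogen H1 from C1 and places it on C9, and C9 parts from C2 in the same step, so one molecule gives two. The two amino groups and the hydroxyl group take no part in the bonds that change. The bond C2-N4 is drawn as a single bond on both sides of the arrow.

C9 ends up in methanol, `CO`, bearing three hydrogens, the former H1 among them, and the hydroxyl group. The other product, `[CH2:1]=[NH+:4][C-:2](N)N`, holds a new double bond between N4 and the methylene end C1; N4 bears a positive formal charge, and C2, with three bonds, bears a negative formal charge.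

The geometries come from B3LYP-D3(BJ)/def2-SVP; the barriers, electronic energies in the gas phase, count from the minimum at the reactant end of the path. This step's barrier reads 63.6 kcal/mol at B3LYP/def2-SVP and 63.4 kcal/mol at B3LYP-D3(BJ)/def2-SVP, a move by -0.2 kcal/mol. Eight of ten of the 79 steps of its class computed alike show a move between -0.6 kcal/mol and +0.7 kcal/mol, with a median of -0.2 kcal/mol: this step lies inside that span. Between B3LYP/def2-SVP and B3LYP-D3(BJ)/def2-SVP the class's median move is small, -0.2 kcal/mol: on a next step of this class computed alike it is the allowance that counts: 0.9 kcal/mol around the barrier at B3LYP/def2-SVP with the median added, as in eight of ten or more of these steps. For this step too the sum came within the allowance: 63.4 kcal/mol, 0.0 kcal/mol from its barrier at B3LYP-D3(BJ)/def2-SVP; taken as it is, the barrier at B3LYP/def2-SVP misses that at B3LYP-D3(BJ)/def2-SVP by 0.2 kcal/mol; this step is itself among the 79 steps counted. B3LYP-D3(BJ)/def2-SVP puts this step's barrier too low: on the same geometries ωB97M-V/def2-TZVP gives 73.2 kcal/mol.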